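How does this step run, bond by bond, and how high is its barrier: `CC(=O)[N-:6]/[N+:1](C)=[N:4]/C.C/[CH:3]=[CH:2]/CC#N>>CC(=O)[N:6]1[N:1](C)[N:4](C)[C@H:2](CC#N)[C@H:3]1C`?

Let us take it slowly and read the drawing before we touch any number. Two bonds form: N4-C2 and N6-C3. None of the drawn bonds is lost entirely; instead, N4-N1 drops to a single bond, and C2-C3 drops to a single bond. The step drawn here, read from left to right, is a 1,3-dipolar cycloaddition of an azimine to an alkene.

Now walk along the left-hand partner, atom by atom. N6 carries the acetyl group and the negative charge. N1, in the middle, carries a methyl group and the positive charge. N4 carries a methyl group and is double-bonded to N1. On the right-hand partner, C2 and C3 share the double bond; C3 carries a methyl group, and C2 carries a cyanomethyl group. The acetyl group and the cyano group are drawn alike on both sides of the arrow. The product as drawn holds a five-membered ring. In that product, N6 is bonded to C3, N4 is bonded to C2, and N1 remains bonded to both N6 and N4. Both C2 and C3 are stereocentres there. The path followed here has an endo transition state.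

Before we walk the path, we need two conventions. Energies are given in electronic energy at B3LYP-D3(BJ)/def2-SVP in the gas phase, unless something else is named, and a barrier is counted from the complex of the two partners. Bond orders are Wiberg bond orders in the IAO basis.

Take the atom pairs N4 and C2, then N6 and C3. 1% into the stretch of the path in which the bonds change, the electronic energy at B3LYP-D3(BJ)/def2-SVP in the gas phase stands at 4.9 kcal/mol above the complex of the two partners; N4-C2 is 2.66 Å long (bond order 0.05), N6-C3 is 2.64 Å long (0.05).

Where does the transition state lie? The transition state comes at 55% of the stretch of the path in which the bonds change, and judged by how far the bond changes have come, the transition state is central.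

How far have N4-C2 and N6-C3 come at that point? 55% into the stretch of the path in which the bonds change, the electronic energy at B3LYP-D3(BJ)/def2-SVP in the gas phase stands at 15.4 kcal/mol above the complex of the two partners; N4-C2 is 2.08 Å long (bond order 0.43), N6-C3 is 2.07 Å long (0.39), and N4-C2 and N6-C3 are about equally far along at the transition state.

How high is the barrier you asked about? In the calculation, the step has a barrier in electronic energy above the complex of the two partners at B3LYP-D3(BJ)/def2-SVP in the gas phase that comes to 15.4 kcal/mol. Beside it stands a barrier in electronic energy above the complex of the two partners at ωB97M-V/def2-TZVP//B3LYP-D3(BJ)/def2-SVP in the gas phase that comes to 20.7 kcal/mol.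

Do the two new bonds change together or one after the other? Along the path N4-C2 and N6-C3 change together. For each new bond in turn, N4-C2 reaches half of its change at 60% of the stretch of the path in which the bonds change, and N6-C3 reaches half of its change at 62% of that stretch. The path has a single stage.

Then look again at N4-C2 and N6-C3. 99% into the stretch of the path in which the bonds change, the electronic energy at B3LYP-D3(BJ)/def2-SVP in the gas phase stands at 15.9 kcal/mol below the complex of the two partners; N4-C2 is 1.55 Å long (bond order 0.94), N6-C3 is 1.57 Å long (0.90).

The point at 99% of that stretch is not the path's end: its energy stands 11.5 kcal/mol above the minimum at the product end of the path. The calculation gives a reaction energy in electronic energy between the minima at the two ends of the path at B3LYP-D3(BJ)/def2-SVP in the gas phase that comes to -27.4 kcal/mol.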